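`C/[CH:1]=[CH:3]\[CH2:9][O:8]/[CH:4]=[CH:5]/c1ccc([N+](=O)[O-])cc1`

The forecaster pictured a cyclic array of six atoms, C1, C3, C9, O8, C4 and C5. I want the drawing in front of me before I go on: `C/[CH:1]=[CH:3]\[CH2:9][O:8]/[CH:4]=[CH:5]/c1ccc([N+](=O)[O-])cc1>>C[C@H:1]([CH:3]=[CH2:9])[C@H:5](c1ccc([N+](=O)[O-])cc1)[CH:4]=[O:8]`. I read it atom by atom. C1 carries a methyl group and is double-bonded to C3. C9 is a methylene carbon joined to C3 and to O8. O8 links C9 to C4. C4 is double-bonded to C5, and C5 carries the para-nitrophenyl group. Now the changes. C5-C1 forms. O8-C9 breaks. C9-C3 rises to a double bond, so a terminal vinyl group appears. C4-O8 rises to a double bond, so an aldehyde appears. C3-C1 and C5-C4 each drop to a single bond. That fixes what must change. I commit to that bond count and move on.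

The step drawn here, read from left to right, is a Claisen-type [3,3]-sigmatropic rearrangement of an allyl vinyl or allyl aryl ether, sulfide or amine.

Now I retrace the forecast, one step at a time. The forecaster reasoned that both bond changes would occur in the same transition state. It expected a boat to lie above a chair because of eclipsing and poorer orbital alignment. It reasoned that conjugation with the aromatic ring at C5 should lower the barrier. It also reasoned that the nitro group would enhance that effect. The forecaster expected C5-C1 to stay long with the aryl group at C5. It expected O8-C9 to be well stretched. The forecaster reasoned that the geometry would lie away from both ends with balanced progress, and it concluded that the transition state would be central.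

Time to test each item in turn. Before I touch any energy, I fix the convention: unless something else is named, an energy here is an electronic energy at ωB97M-V/def2-TZVP on geometries from B3LYP-D3(BJ)/def2-SVP in the gas phase and a barrier is counted from the minimum at the reactant end of the path.

How high is the step? The calculation gives a barrier that comes to 36.3 kcal/mol above the minimum at the reactant end of the path, in electronic energy at ωB97M-V/def2-TZVP//B3LYP-D3(BJ)/def2-SVP in the gas phase. The blind forecast of 31.5 kcal/mol for the barrier in electronic energy above the minimum at the reactant end of the path at ωB97M-V/def2-TZVP//B3LYP-D3(BJ)/def2-SVP in the gas phase was 4.8 kcal/mol too low.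

I also want the balance between the two ends. For the whole step I have a -12.1 kcal/mol reaction energy between the minima at the two ends of the path, in electronic energy at ωB97M-V/def2-TZVP//B3LYP-D3(BJ)/def2-SVP in the gas phase.

Now the saddle point itself. Its six reacting atoms lie roughly as in the boat form of cyclohexane. I begin with the carbon-oxygen bond that breaks. The optimised structures have O8-C9 at 1.43 Å at the reactant end of the path and O8-C9 at 2.07 Å at the transition state. The forecast of 1.95 Å for O8-C9 was 0.12 Å too short, which counts as a hit.

What of the new carbon-carbon bond? It ends up with C5-C1 at 1.56 Å at the product end of the path. Back along the path I find C5-C1 at 2.53 Å at the transition state. The forecast of 2.30 Å for C5-C1 was 0.23 Å too short.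

Lengths alone leave me short of a scale, so I switch to bond orders and charges. I note the convention: the charges are IAO charges and the bond orders are of Wiberg's kind, in the IAO basis, at B3LYP-D3(BJ)/def2-SVP. The two bonds that are made and broken come in with a C5-C1 bond order of 0.22 at the transition state and an O8-C9 bond order of 0.32. The pair of bonds headed for double bonds show a C4-O8 bond order of 1.49 and a C9-C3 bond order of 1.44. The pair headed for single bonds show a C5-C4 bond order of 1.40 and a C3-C1 bond order of 1.50.

I check the oxygen next. It goes from a charge of -0.30 e on O8 at the reactant end of the path to a charge of -0.42 e on O8 at the transition state. Its carbon partner goes from a charge of -0.05 e on C9 at the reactant end of the path to a charge of -0.13 e on C9 at the transition state.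

Next I ask how far each bond has travelled. O8-C9 has made 66% of its change in bond order. C5-C1 has made 23% of its change in bond order. At the transition state, C5-C1 is less advanced than O8-C9. As for the sequence, along the path O8-C9 changes before C5-C1. The two forming and breaking bonds have made 44% of their change in bond order on average at the transition state.

One question remains, the position of the saddle point on the path. The blind forecast that the transition state would be central holds: the transition state is central.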